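Which bonds have to change can be read straight off the drawn step: `C/[C:1]([N:2]=[N+:6]=[N-:7])=[N:8]\c1ccc(C=O)cc1>>C[c:1]1[n:2][n:6][n:7][n:8]1-c1ccc(C=O)cc1`. N8-N7 is the new bond, and it closes the ring. C1-N2 gains double-bond character, and N8-C1 and N2-N6 each drop to a single bond. The methyl group on C1 and the aryl ring with its aldehyde on N8 come through unchanged as drawn. The product `Cc1nnnn1-c1ccc(C=O)cc1` carries a five-membered ring holding four nitrogens.

The step drawn here, read from left to right, is an azide-tetrazole ring closure.

For anyone planning around this step, the open question is plain: how high is the barrier? And when somebody quotes one number for it, which number is that? Does it move with the kind of energy counted, with the method, with the surrounding medium?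

The level is ωB97M-V/def2-TZVP//B3LYP-D3(BJ)/def2-SVP in the gas phase and the energies are given in electronic energy, unless something else is named; a barrier is counted from the reactant at its lowest located minimum. The calculation puts the ring closure at a 15.5 kcal/mol barrier in electronic energy above the reactant at its lowest located minimum at ωB97M-V/def2-TZVP//B3LYP-D3(BJ)/def2-SVP in the gas phase.

Now the other kinds of energy, one at a time. Next on the ladder stands a 15.0 kcal/mol barrier in electronic energy with zero-point energy above the reactant at its lowest located minimum at ωB97M-V/def2-TZVP//B3LYP-D3(BJ)/def2-SVP in the gas phase. Enthalpy comes in as a 14.4 kcal/mol barrier in enthalpy above the reactant at its lowest located minimum at ωB97M-V/def2-TZVP//B3LYP-D3(BJ)/def2-SVP in the gas phase.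

The free energy of activation is the difference in Gibbs free energy between the saddle point and the starting minimum, the quantity that goes into a rate.

The harmonic treatment yields a 15.8 kcal/mol barrier in free energy (harmonic, 1 atm) above the reactant at its lowest located minimum at ωB97M-V/def2-TZVP//B3LYP-D3(BJ)/def2-SVP in the gas phase. The other treatment of the low modes yields a 15.6 kcal/mol barrier in free energy (low modes after Grimme, 1 atm) above the reactant at its lowest located minimum at ωB97M-V/def2-TZVP//B3LYP-D3(BJ)/def2-SVP in the gas phase. The change of standard state leaves us with a 15.8 kcal/mol barrier in free energy (harmonic, 1 M) above the reactant at its lowest located minimum at ωB97M-V/def2-TZVP//B3LYP-D3(BJ)/def2-SVP in the gas phase and a 15.6 kcal/mol barrier in free energy (low modes after Grimme, 1 M) above the reactant at its lowest located minimum at ωB97M-V/def2-TZVP//B3LYP-D3(BJ)/def2-SVP in the gas phase.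

Now keep the same geometries and swap the method. The barrier in electronic energy above the reactant at its lowest located minimum in the gas phase, always with the saddle point and the minima on both sides as optimised at B3LYP-D3(BJ)/def2-SVP, comes to 14.8 kcal/mol at B3LYP-D3(BJ)/def2-SVP, 16.0 kcal/mol at M06-2X/6-31G(d), 15.4 kcal/mol at PBE0-D3(BJ)/def2-TZVP, 16.3 kcal/mol at ωB97X-D/def2-SVP and 15.5 kcal/mol at ωB97M-V/def2-TZVP. Set against the method that made the geometries, in electronic energy in the gas phase, the change from B3LYP-D3(BJ)/def2-SVP to M06-2X/6-31G(d)//B3LYP-D3(BJ)/def2-SVP raises the barrier, counted from the reactant at its lowest located minimum, by 1.2 kcal/mol. Likewise, in electronic energy in the gas phase, the change from B3LYP-D3(BJ)/def2-SVP to ωB97X-D/def2-SVP//B3LYP-D3(BJ)/def2-SVP raises the barrier, counted from the reactant at its lowest located minimum, by 1.6 kcal/mol. For the remaining hybrid, in electronic energy in the gas phase, the change from B3LYP-D3(BJ)/def2-SVP to PBE0-D3(BJ)/def2-TZVP//B3LYP-D3(BJ)/def2-SVP moves the barrier, counted from the reactant at its lowest located minimum, by 0.6 kcal/mol, which counts as about the same.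

Solvent models come in at the end of the list. Going from the gas phase to a conductor-like polarizable continuum model of acetonitrile at B3LYP-D3(BJ)/def2-SVP, in electronic energy, moves the barrier, counted from the reactant at its lowest located minimum, by 0.4 kcal/mol, which counts as about the same. With the second model of that solvent, going from the gas phase to the SMD (solvation model based on density) continuum model of acetonitrile at B3LYP-D3(BJ)/def2-SVP, in electronic energy, lowers the barrier, counted from the reactant at its lowest located minimum, by 1.2 kcal/mol. Turning to the other solvent, going from the gas phase to a conductor-like polarizable continuum model of toluene at B3LYP-D3(BJ)/def2-SVP, in electronic energy, moves the barrier, counted from the reactant at its lowest located minimum, by 0.2 kcal/mol, which counts as about the same. With its second model, going from the gas phase to the SMD (solvation model based on density) continuum model of toluene at B3LYP-D3(BJ)/def2-SVP, in electronic energy, moves the barrier, counted from the reactant at its lowest located minimum, by 0.9 kcal/mol, which counts as about the same.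

Where does the step lead? The ring closure shows a -9.9 kcal/mol reaction energy in electronic energy between the minima at the two ends of the path at B3LYP-D3(BJ)/def2-SVP in the gas phase. It ends with a -16.3 kcal/mol reaction energy in electronic energy between the minima at the two ends of the path at ωB97M-V/def2-TZVP//B3LYP-D3(BJ)/def2-SVP in the gas phase.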